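`CC(C)[C:6]1([S@@:7](C)=[O:2])CC[CH2:1]1`

The starting material is built on a four-membered carbon ring. One ring carbon, C6, carries an isopropyl group and a sulfur atom, S7; that sulfur bears a methyl group and the oxygen O2. Next to C6 in the ring stands C1, a methylene carbon, and one of its two hydrogens is named H1. The reaction as drawn is `CC(C)[C:6]1([S@@:7](C)=[O:2])CC[CH2:1]1>>CC(C)[C:6]1=[CH:1]CC1.C[S:7][OH:2]`.

The step drawn here, read from left to right, is a sulfoxide syn elimination.

Reading the two sides against each other, H1-O2 forms, and H1-C1 and C6-S7 break. C1-C6 rises to a double bond, and S7-O2 drops to a single bond. The four-membered ring survives on the right, with the isopropyl group still on C6. The sulfur leaves as a small molecule that keeps its methyl group and its oxygen, and the oxygen now carries H1.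

The saddle point and the minima on both sides were optimised at B3LYP-D3(BJ)/def2-SVP, and each other level here is a single point on those geometries. How high is the barrier on these structures, and how far does the number differ from level to level? Throughout, energies are given in electronic energy at B3LYP-D3(BJ)/def2-SVP in the gas phase and a barrier is counted from the reactant at its lowest located minimum, unless something else is named.

Starting with the level of the geometry itself, the calculation finds a barrier of 25.8 kcal/mol at B3LYP-D3(BJ)/def2-SVP in the gas phase, in electronic energy, above the reactant at its lowest located minimum. What do the other levels make of the same saddle point? A single point brings a barrier of 34.2 kcal/mol at PBE0-D3(BJ)/def2-TZVP//B3LYP-D3(BJ)/def2-SVP in the gas phase, in electronic energy, above the reactant at its lowest located minimum. The remaining level brings a barrier of 32.7 kcal/mol at ωB97X-D/6-311+G(d,p)//B3LYP-D3(BJ)/def2-SVP in the gas phase, in electronic energy, above the reactant at its lowest located minimum.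

Now the two ends of the step. For the level of the geometry, the calculation has a 16.7 kcal/mol reaction energy at B3LYP-D3(BJ)/def2-SVP in the gas phase, in electronic energy, between the separate, relaxed molecules of the two sides. Next stands a 25.4 kcal/mol reaction energy at PBE0-D3(BJ)/def2-TZVP//B3LYP-D3(BJ)/def2-SVP in the gas phase, in electronic energy, between the separate, relaxed molecules of the two sides. The remaining level brings a 15.4 kcal/mol reaction energy at ωB97X-D/6-311+G(d,p)//B3LYP-D3(BJ)/def2-SVP in the gas phase, in electronic energy, between the separate, relaxed molecules of the two sides.

What separates each of the two single-point barriers from the barrier at the level of the geometry? Taking the levels in the same order, in electronic energy in the gas phase, the change from B3LYP-D3(BJ)/def2-SVP to PBE0-D3(BJ)/def2-TZVP//B3LYP-D3(BJ)/def2-SVP raises the barrier, counted from the reactant at its lowest located minimum, by 8.4 kcal/mol. For the remaining level, in electronic energy in the gas phase, the change from B3LYP-D3(BJ)/def2-SVP to ωB97X-D/6-311+G(d,p)//B3LYP-D3(BJ)/def2-SVP raises the barrier, counted from the reactant at its lowest located minimum, by 6.9 kcal/mol.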